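`C1COC([c:5]2[n:8][n:1][cH:7][n:11][n:10]2)O1.C[C:6]#[CH:3]>>C[C:6]1=[CH:3][C@@H:7]2[N:1]=[N:8][C@@:5]1(C1OCCO1)[N:10]=[N:11]2`

`C1COC([c:5]2[n:8][n:1][cH:7][n:11][n:10]2)O1.[CH:3]#[CH:6]>>C1COC([C@:5]23[N:8]=[N:1][C@H:7]([N:11]=[N:10]2)[CH:3]=[CH:6]3)O1`

Read from left to right, both reactions drawn here are of one class: each is a Diels-Alder reaction of an azine with an alkyne.

A methyl group on C6 of the alkyne, in the place of a hydrogen atom, is the single change between the two structures. In the methyl member the alkyne is propyne, with the methyl group on C6 and a hydrogen atom on C3; in the hydrogen member it is acetylene, with a hydrogen atom on each of C3 and C6. The azine is the same molecule in both: a six-membered ring running C5, N8, N1, C7, N11, N10, with four nitrogen atoms and two carbon atoms. C7 carries a hydrogen atom. C5 carries a five-membered ring with two oxygen atoms, attached through the carbon atom between those oxygens. In both reactions two bonds form, C7-C3 and C5-C6, and no bond breaks as drawn. C3-C6, triple in the alkyne, is double in the product. In the azine ring, C7-N11, N10-C5, C7-N1 and N8-C5 each drop to a single bond, and N1-N8 and N11-N10 each rise to a double bond. The changed group thus sits on C6, an atom that gains a bond. Each product is bicyclic: C5 and C7 are bridgeheads linked by three two-atom bridges, C3-C6, N1-N8 and N11-N10.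

A barrier means, for both members, the height above the separated molecules; gaps of 1.0 kcal/mol or less are left uncalled; no structure is optimised anew for either level: the geometries are those of B3LYP-D3(BJ)/def2-SVP; all barriers here are electronic energies in the gas phase. The methyl member's barrier stands at 21.2 kcal/mol and the hydrogen member's at 18.0 kcal/mol at B3LYP/def2-SVP: the hydrogen member has the lower barrier, by 3.2 kcal/mol. For the methyl member the barrier at B3LYP-D3(BJ)/def2-SVP is 12.4 kcal/mol, for the hydrogen member it is 10.7 kcal/mol: the hydrogen member has the lower barrier, by 1.7 kcal/mol. The methyl member's barrier moves by -8.8 kcal/mol from B3LYP/def2-SVP to B3LYP-D3(BJ)/def2-SVP, the hydrogen member's by -7.3 kcal/mol; the gap between the two, counted as the hydrogen member's barrier less the methyl member's, changes from -3.2 kcal/mol to -1.7 kcal/mol, by 1.5 kcal/mol. With 50 pairs of 50 reactions of this class counted, the median size of a barrier's move is 8.0 kcal/mol, that of a gap's move 0.9 kcal/mol; 1.2 kcal/mol or less is the move of eight gaps in ten; among the 28 pairs with a called gap at B3LYP/def2-SVP the order is the same at B3LYP-D3(BJ)/def2-SVP for 15, the other way round for none and too close to call for 13; the count takes in this pair too. Where a further pair of the class comes in, the estimate of the gap at B3LYP-D3(BJ)/def2-SVP is the gap at B3LYP/def2-SVP, to within 1.2 kcal/mol in eight cases of ten; against a gap's 0.9 kcal/mol, a barrier's own median move is 8.0 kcal/mol: twice as much or more; these numbers leave aside how near either level comes to the truth. With 1.5 kcal/mol, the move of this pair's gap lies beyond the allowance of 1.2 kcal/mol; and the order stands: the lower barrier is the hydrogen member's at B3LYP/def2-SVP and at B3LYP-D3(BJ)/def2-SVP.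

How often such an estimate holds was counted on some computed cases of the class; for further cases it may hold less often.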